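In `C[C-:1]([CH:7]=[CH2:3])[N+:9](C)=[CH2:8]>>C[C:1]1=[CH:7][CH2:3][CH2:8][N:9]1C` one bond has to be made, C8-C3, and none is drawn as broken. On the left, C1 carries the formal negative charge, a methyl group and the vinyl unit of C7 and C3. N9 carries the formal positive charge, a methyl group and a double bond to the methylene end C8. C1 is bonded to N9, so the atoms C3, C7, C1, N9 and C8 form an open chain of five, and joining its two ends closes a five-membered ring. In the drawn product, C1-C7 rises to a double bond, C7-C3 drops to a single bond and N9-C8 drops to a single bond. The formal charges on C1 and N9 are gone, and the right-hand side is a neutral ring with one methyl group on C1 and another on N9. The step drawn here, read from left to right, is a 1,5-electrocyclisation of a C-vinyl azomethine ylide.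

The barrier of this one saddle point can be quoted as several numbers. How high is it in one stated setting? How far does the number move when the structures stay as they are and the energy is taken with another method? How far does it move when a solvent enters the model? And where does the step end in energy?

What follows is electronic energy at ωB97M-V/def2-TZVP on geometries from B3LYP-D3(BJ)/def2-SVP in the gas phase wherever nothing else is named, with each barrier counted from the reactant at its lowest located minimum. The closure of C8-C3 faces a barrier in electronic energy above the reactant at its lowest located minimum at ωB97M-V/def2-TZVP//B3LYP-D3(BJ)/def2-SVP in the gas phase that comes to 11.0 kcal/mol.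

Now the energy method changes while the structures stay fixed. With the saddle point and the minima on both sides kept as optimised at B3LYP-D3(BJ)/def2-SVP, the barrier in electronic energy above the reactant at its lowest located minimum in the gas phase comes to 12.9 kcal/mol at B3LYP-D3(BJ)/def2-SVP, 12.0 kcal/mol at B3LYP-D3(BJ)/6-31G(d), 12.6 kcal/mol at M06-2X/6-311+G(d,p), 11.2 kcal/mol at ωB97X-D/def2-SVP and 11.0 kcal/mol at ωB97M-V/def2-TZVP. Each shift can also be read against the method that produced the geometries. For the first comparison, in electronic energy in the gas phase, the change from B3LYP-D3(BJ)/def2-SVP to B3LYP-D3(BJ)/6-31G(d)//B3LYP-D3(BJ)/def2-SVP moves the barrier, counted from the reactant at its lowest located minimum, by 0.9 kcal/mol, which counts as about the same. Next, in electronic energy in the gas phase, the change from B3LYP-D3(BJ)/def2-SVP to M06-2X/6-311+G(d,p)//B3LYP-D3(BJ)/def2-SVP moves the barrier, counted from the reactant at its lowest located minimum, by 0.3 kcal/mol, which counts as about the same. Then, in electronic energy in the gas phase, the change from B3LYP-D3(BJ)/def2-SVP to ωB97X-D/def2-SVP//B3LYP-D3(BJ)/def2-SVP lowers the barrier, counted from the reactant at its lowest located minimum, by 1.7 kcal/mol.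

The medium comes last, with two solvents, each treated through two continuum models. For one solvent, going from the gas phase to a conductor-like polarizable continuum model of acetonitrile at B3LYP-D3(BJ)/def2-SVP, in electronic energy, moves the barrier, counted from the reactant at its lowest located minimum, by 0.1 kcal/mol, which counts as about the same. With its second model, going from the gas phase to the SMD (solvation model based on density) continuum model of acetonitrile at B3LYP-D3(BJ)/def2-SVP, in electronic energy, moves the barrier, counted from the reactant at its lowest located minimum, by 0.4 kcal/mol, which counts as about the same. For the other solvent, going from the gas phase to a conductor-like polarizable continuum model of toluene at B3LYP-D3(BJ)/def2-SVP, in electronic energy, moves the barrier, counted from the reactant at its lowest located minimum, by 0.1 kcal/mol, which counts as about the same. With its second model, going from the gas phase to the SMD (solvation model based on density) continuum model of toluene at B3LYP-D3(BJ)/def2-SVP, in electronic energy, moves the barrier, counted from the reactant at its lowest located minimum, by 0.3 kcal/mol, which counts as about the same.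

What remains is where the step leads, from the open chain on the left to the neutral ring on the right. This closure has a reaction energy in electronic energy between the minima at the two ends of the path at B3LYP-D3(BJ)/def2-SVP in the gas phase that comes to -43.2 kcal/mol. The same closure has a reaction energy in electronic energy between the minima at the two ends of the path at ωB97M-V/def2-TZVP//B3LYP-D3(BJ)/def2-SVP in the gas phase that comes to -50.6 kcal/mol.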